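Which bonds change in the step `C/[N:2]=[N+:7](\C)[N-:8]c1cccc(Cl)c1.Br[C:1]#[CH:6]>>C[N:2]1[N:7](C)[N:8](c2cccc(Cl)c2)[C:1](Br)=[CH:6]1`, and how high is its barrier? The ring of atoms in which the bonds change is a ring of five atoms at the saddle point: N2, N7 and N8 from one partner, C1 and C6 from the other. That one partner, `C/[N:2]=[N+:7](\C)[N-:8]c1cccc(Cl)c1`, is an open chain of three nitrogen atoms. N2, at one end, carries a methyl group and is drawn with a double bond to N7. N7, in the middle, carries the second methyl group and a formal positive charge. N8, at the other end, carries a formal negative charge and a phenyl ring with chlorine in the meta position. The other partner, `[CH:6]#[C:1]Br`, is an alkyne: C1 bears the bromine, C6 bears the hydrogen, and a triple bond joins them.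

The two ends of the nitrogen chain are the atoms that reach the alkyne. N2 meets C6 and N8 meets C1, so the aryl-bearing nitrogen ends up on the bromine-bearing carbon. N2-C6 and N8-C1 are the new bonds. N2-N7 drops to a single bond, and the triple bond C6-C1 becomes a double bond. The product, `CN1C=C(Br)N(c2cccc(Cl)c2)N1C`, is drawn as a ring of five atoms with no formal charges: three nitrogen atoms in a row, then two carbon atoms joined by a double bond. Each substituent stays on its atom.

Energies are electronic, at B3LYP-D3(BJ)/def2-SVP; the barrier is counted from the complex of the two partners; each number in a solvent rests on single points at the gas-phase geometries and is set against the gas phase; 0.5 kcal/mol or less counts as about the same. For the joining of N2 to C6 and of N8 to C1, the calculation gives a barrier of 16.8 kcal/mol in the gas phase. Acetonitrile raises the barrier by 0.5 kcal/mol in the conductor-like model and lowers it by 0.4 kcal/mol in SMD: both count as about the same as in the gas phase. Ring closure puts N8 and its aryl group next to C1 and its bromine. Toluene raises the barrier by 0.3 kcal/mol in the conductor-like model and lowers it by 0.5 kcal/mol in SMD: both count as about the same as in the gas phase. On the opposite side of the drawn ring, N2 and its methyl group stand next to C6 and its hydrogen. Between the two solvents in the conductor-like model the barrier differs by 0.2 kcal/mol, which counts as about the same. Charges are IAO charges. The labelled atoms are N2, N7 and N8 of the nitrogen chain and C1 and C6 of the alkyne: N2-C6 and N8-C1 form, N2-N7 drops to a single bond, C6-C1 changes from a triple to a double bond, and N7-N8 is drawn single on both sides. The labelled atoms bear 0.19 e less charge, whatever its sign, at the transition state than at the reactant end of the path. Take 100 steps computed alike whose labelled atoms bear over 0.10 e less charge, signs aside, at the transition state: acetonitrile in the conductor-like model lowers the barrier in 31 of them, leaves it about the same in 35 and raises it in 34; this step is among the 35 with about the same barrier; in SMD acetonitrile leaves this step's barrier about the same.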